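On the left of `c1ccc([C:4]#[N+:8][CH2-:2])cc1.c1coc([C:6]#[CH:1])c1>>c1ccc([C:4]2=[N:8][CH2:2][C:6](c3ccco3)=[CH:1]2)cc1`, a phenyl ring sits on C4, which is triply bonded to N8; that nitrogen bears the formal positive charge, and the methylene end C2 next to it bears the formal negative one. In the alkyne, a furyl ring sits on C6, while C1 is the terminal carbon and carries a hydrogen. The bonds that form are C4-C1 and C2-C6. The product holds a five-membered ring with one nitrogen in it. The step drawn here, read from left to right, is a 1,3-dipolar cycloaddition of a nitrile ylide to an alkyne.

The forecaster reasoned that the ylide would be among the most reactive dipoles, with poorly stabilised charge separation and a high-lying filled orbital. The phenyl group on C4 should delocalise that orbital only modestly. The forecaster judged that joining C2 to the substituted carbon C6 would cost a little against the other orientation, but that the ylide's intrinsic reactivity would still set the height of the barrier. The forecaster argued that the reaction energy would come from turning one alkyne pi bond and the weak in-plane pi character of the ylide into two new single bonds. Quenching the charge-separated dipole should release further energy.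

What follows is electronic energy at ωB97M-V/def2-TZVP on geometries from B3LYP-D3(BJ)/def2-SVP in the gas phase wherever nothing else is named, with each barrier counted from the separated molecules. The calculation finds a 5.9 kcal/mol barrier in electronic energy above the separated molecules at ωB97M-V/def2-TZVP//B3LYP-D3(BJ)/def2-SVP in the gas phase. On the height of this climb, the blind forecast of 8.0 kcal/mol for the barrier in electronic energy above the separated molecules at ωB97M-V/def2-TZVP//B3LYP-D3(BJ)/def2-SVP in the gas phase came out 2.1 kcal/mol too high.

Zero-point energy brings a 6.5 kcal/mol barrier in electronic energy with zero-point energy above the separated molecules at ωB97M-V/def2-TZVP//B3LYP-D3(BJ)/def2-SVP in the gas phase. Enthalpy comes in as a 6.4 kcal/mol barrier in enthalpy above the separated molecules at ωB97M-V/def2-TZVP//B3LYP-D3(BJ)/def2-SVP in the gas phase. The next kind of energy gives a 17.8 kcal/mol barrier in free energy (harmonic, 1 atm) above the separated molecules at ωB97M-V/def2-TZVP//B3LYP-D3(BJ)/def2-SVP in the gas phase.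

The treatment of low modes after Grimme gives each vibration an entropy between that of a harmonic oscillator and that of a free rotor, closer to the rotor the softer the vibration, while zero-point energy and enthalpy stay harmonic. This treatment yields a 19.5 kcal/mol barrier in free energy (low modes after Grimme, 1 atm) above the separated molecules at ωB97M-V/def2-TZVP//B3LYP-D3(BJ)/def2-SVP in the gas phase. A change of standard state leads to a 15.9 kcal/mol barrier in free energy (harmonic, 1 M) above the separated molecules at ωB97M-V/def2-TZVP//B3LYP-D3(BJ)/def2-SVP in the gas phase. With the low modes treated after Grimme, the same change leads to a 17.6 kcal/mol barrier in free energy (low modes after Grimme, 1 M) above the separated molecules at ωB97M-V/def2-TZVP//B3LYP-D3(BJ)/def2-SVP in the gas phase.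

The count can also start at the complex that the two partners form, and there the calculation has a 9.5 kcal/mol barrier in electronic energy above the complex of the two partners at ωB97M-V/def2-TZVP//B3LYP-D3(BJ)/def2-SVP in the gas phase. From this zero, the treatment of low modes gives a 10.9 kcal/mol barrier in free energy (low modes after Grimme, 1 atm) above the complex of the two partners at ωB97M-V/def2-TZVP//B3LYP-D3(BJ)/def2-SVP in the gas phase. The distance between the two zeros has its own figure. Counted from the complex of the two partners the barrier in electronic energy at B3LYP-D3(BJ)/def2-SVP in the gas phase is 5.1 kcal/mol higher than counted from the separated molecules. The depth of the complex is no sharp number here: in a double-zeta basis close partners borrow each other's basis functions, and that lowers both the complex and the transition state by a few kcal/mol against the separated molecules.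

What remains is where the step leads. The path ends with a reaction energy of -96.0 kcal/mol in electronic energy between the minima at the two ends of the path at ωB97M-V/def2-TZVP//B3LYP-D3(BJ)/def2-SVP in the gas phase. The geometry method gives a reaction energy of -92.0 kcal/mol in electronic energy between the minima at the two ends of the path at B3LYP-D3(BJ)/def2-SVP in the gas phase. The two sides show a reaction energy of -100.2 kcal/mol in electronic energy between the separate, relaxed molecules of the two sides at ωB97M-V/def2-TZVP//B3LYP-D3(BJ)/def2-SVP in the gas phase. The blind forecast of -72.0 kcal/mol for the reaction energy in electronic energy between the separate, relaxed molecules of the two sides at ωB97M-V/def2-TZVP//B3LYP-D3(BJ)/def2-SVP in the gas phase came out 28.2 kcal/mol too high.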